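I start with what the forecaster could see, and what it could see was only drawings. It had the reactant `C[S@:3](=[O:6])[CH2:1][CH2:7]C(=O)c1ccccc1`, the two products `CSO` and `C=CC(=O)c1ccccc1`, the list of changing bonds, the method and the medium. It had no energy, no length, no charge from any calculation.

I read the drawing myself. S3 carries a methyl group, the oxygen O6 and the methylene carbon C1. C1 is joined to C7. C7 carries H7 and the benzoyl group. In the products the former H7 sits on O6. H7-O6 forms. H7-C7 breaks. C1-S3 breaks. The drawn single bond C7-C1 rises to a double bond, and the drawn double bond S3-O6 drops to a single bond. One molecule goes in, two come out.

Now the forecaster's reasoning, kept brief. The forecaster pictured O6 reaching back to take H7 off C7 while sulfur departs from C1. It thought the barrier would be governed by the cost of the cyclic arrangement and by the willingness of C7 to give up H7. The forecaster reasoned that the neighbouring carbonyl should make H7 acidic, and that it should steady negative charge growing on C7. It also expected the developing double bond to profit from conjugation with the carbonyl and the phenyl ring. The forecaster concluded that the barrier should therefore lie below that of a plain alkyl sulfoxide. For the shape with the carbonyl group s-cis to the developing C7-C1 double bond it expected a small extra cost. As to the hydrogen, the forecaster pictured H7 roughly midway between C7 and O6, and it expected H7 to lie somewhat closer to oxygen. For the look of the saddle point the forecaster judged that it would be central.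

I turn to the calculation. Geometry comes before energy. I take the bond to oxygen. The optimised saddle point has H7-O6 measuring 1.19 Å at the transition state. On that length, the forecast of 1.30 Å for H7-O6 was 0.11 Å too long, which counts as a hit. For scale, the finished bond shows H7-O6 measuring 0.98 Å at the product end of the path.

Next the bond that H7 is leaving. It starts with H7-C7 measuring 1.11 Å at the reactant end of the path. The computed saddle point shows H7-C7 measuring 1.46 Å at the transition state. The forecast of 1.40 Å for H7-C7 was 0.06 Å too short, which counts as a hit.

The sulfur bond is the third one. I find C1-S3 measuring 1.87 Å at the reactant end of the path, and then C1-S3 measuring 2.10 Å at the transition state. The four atoms of the elimination give an angle H7-C7-C1-S3 of 6° at the transition state.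

How far has each bond come? I need a convention for that: by bond order is meant the Wiberg bond order in the IAO basis, by charge the IAO charge, at B3LYP-D3(BJ)/def2-SVP. With it, H7-O6 stands at 57% of its change in bond order at the transition state. Likewise, H7-C7 stands at 60% of its change in bond order. And C1-S3 stands at 25% of its change in bond order. The carbon-carbon link has a bond order of 1.22 for C7-C1. I commit to the average next: on average the three forming and breaking bonds stand at 48% of their change in bond order. That brings me to the position of the saddle point, where the blind forecast that the transition state would be central holds: this is a central transition state.

Only the energy is left. A word on bookkeeping: unless something else is named, an energy here is an electronic energy at ωB97M-V/def2-TZVP on geometries from B3LYP-D3(BJ)/def2-SVP in the gas phase, and a barrier is counted from the reactant at its lowest located minimum. The two sides differ by a reaction energy in electronic energy between the separate, relaxed molecules of the two sides at ωB97M-V/def2-TZVP//B3LYP-D3(BJ)/def2-SVP in the gas phase that comes to 21.0 kcal/mol. For the climb itself the calculation finds a barrier of 24.7 kcal/mol in electronic energy above the reactant at its lowest located minimum at ωB97M-V/def2-TZVP//B3LYP-D3(BJ)/def2-SVP in the gas phase. The blind forecast of 25.0 kcal/mol for the barrier in electronic energy above the reactant at its lowest located minimum at ωB97M-V/def2-TZVP//B3LYP-D3(BJ)/def2-SVP in the gas phase was 0.3 kcal/mol too high, which counts as a hit.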